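Look at the step as drawn, `CC[c:1]1o[cH:8][cH:7][cH:2]1.NC(=O)[CH:3]=[CH2:9]>>CC[C@:1]12O[C@H:8]([CH:7]=[CH:2]1)[CH2:9][C@H:3]2C(N)=O`, and start with the groups on the reacting atoms: an ethyl group on C1 and a carbamoyl group on C3. As drawn, from left to right, this step is a Diels-Alder reaction. What do you have on the left? `CC[c:1]1[cH:2][cH:7][cH:8]o1` is ethylfuran, a five-membered ring of one oxygen and four carbons, where C1 and C8 are the two carbons bonded to that oxygen; C1 carries the ethyl group and C8 one hydrogen. `[CH2:9]=[CH:3]C(N)=O` is acrylamide, with C3 carrying one hydrogen beside the carbamoyl group and C9 as a methylene end. And on the right? You have one molecule, `CC[C@:1]12[CH:2]=[CH:7][C@H:8]([CH2:9][C@H:3]1C(N)=O)O2`: a six-membered carbon ring running through C1, C2, C7, C8, C9 and C3, with the oxygen as a bridge between C1 and C8. Which bonds are new? C1-C3 forms and C8-C9 forms, two new bonds between the two molecules. Which are gone? No bond between two atoms breaks here. In the old furan ring, C1-C2 drops to a single bond, C7-C8 drops to a single bond, and C2-C7 rises to a double bond. In the old acrylamide, C3-C9 drops to a single bond. The product drawing marks C1, C3 and C8 as stereocentres. The geometries come from B3LYP-D3(BJ)/def2-SVP and stay the same at both levels; electronic energies in the gas phase are used throughout; a reaction energy is the difference between the separate, relaxed molecules of the two sides. At B3LYP/def2-SVP this step's reaction energy is -2.9 kcal/mol; at B3LYP-D3(BJ)/def2-SVP it is -13.6 kcal/mol; the shift is -10.7 kcal/mol. For this class (4,069 counted steps), the same change of level shifts the reaction energy by -9.3 kcal/mol in the median, by -11.3 kcal/mol to -7.7 kcal/mol in eight of ten; this step is among those counted and lies inside that span. As to a further step of the class, the reaction energy at B3LYP-D3(BJ)/def2-SVP is estimated as the one at B3LYP/def2-SVP less 9.3 kcal/mol, usually to within 2.0 kcal/mol, as far as that span reaches from the median; such a margin covers the move from one level to the other and says nothing of the error left at the second. This step by the rule: -2.9 kcal/mol less 9.3 kcal/mol comes to -12.2 kcal/mol, where B3LYP-D3(BJ)/def2-SVP gives -13.6 kcal/mol; the difference, 1.4 kcal/mol, is inside the margin.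

How often such an estimate holds was counted on some computed cases of the class; for further cases it may hold less often.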